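Note to self, read the drawing before anything else: `CC[N+:7](=[CH2:5])[O-:2].CCC[C:9]#[N:6]>>CCC[C:9]1=[N:6][CH2:5][N:7](CC)[O:2]1`. In `[CH2:5]=[N+:7]([O-:2])CC` an ethyl group sits on N7, and N7 also carries the formal positive charge. O2 hangs on N7 as the formally negative end, and C5 is a bare methylene end: two hydrogens and its double bond to N7. In `CCC[C:9]#[N:6]` a propyl chain sits on C9, and N6 is the terminal atom of the cyano group, bearing only its triple bond to C9. The step drawn here, read from left to right, is a 1,3-dipolar cycloaddition of a nitrone to a nitrile.

The three-atom unit is C5, N7 and O2, with N7 in the middle. Its two ends are C5 and O2, and the two-atom unit is C9 and N6. The labels pair them up: C5 goes to N6, and O2 goes to C9. Two bonds form in this step, C5-N6 and O2-C9. C5-N7 drops to a single bond. N6-C9 is a triple bond on the left of the arrow and a double bond on the right. At the saddle point the reacting atoms form a ring of five atoms: C5, N6, C9, O2 and N7.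

The product `CCC[C:9]1=[N:6][CH2:5][N:7](CC)[O:2]1` holds a new five-membered ring, closed by C5-N6 and O2-C9. In it C9 keeps the propyl chain and now bears O2 as well as its double bond to N6. C5 is a methylene between N6 and N7. N7 keeps the ethyl group, and N7 and O2 are both neutral as drawn.

Barriers from the separated molecules, in electronic energy, in the gas phase, on geometries optimised at B3LYP-D3(BJ)/def2-SVP. Between B3LYP-D3(BJ)/def2-SVP and B3LYP-D3(BJ)/def2-TZVP this step's barrier moves by +4.4 kcal/mol: from 10.6 kcal/mol to 15.0 kcal/mol. Its class, 49 steps computed alike, has a median of +4.9 kcal/mol for that change, with eight of ten from +4.1 kcal/mol to +5.5 kcal/mol: this step lies inside that span. For a next step of this class computed alike: add the class's median to the barrier at B3LYP-D3(BJ)/def2-SVP and allow for 0.8 kcal/mol: in eight of ten or more of these steps the sum lay that near the barrier at B3LYP-D3(BJ)/def2-TZVP. This step's own sum, 15.5 kcal/mol, misses its barrier at B3LYP-D3(BJ)/def2-TZVP by 0.5 kcal/mol: within the allowance; taken as it is, the barrier at B3LYP-D3(BJ)/def2-SVP misses that at B3LYP-D3(BJ)/def2-TZVP by 4.4 kcal/mol; this step is one of the 49 steps counted.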